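`[Rh+2:5]<-1<-2<-3<-4(<-[n:6]5c(c6cc(Cl)ccc6nc5-c5[cH:3]cc(cc5)C)SCCO)([O:1]C(=[O:4])C)<-[cH-]5[cH]4[cH]1[cH]2[cH]35`

Around rhodium Rh5 sit the ring nitrogen N6, the acetate oxygen O1 and the carbons of a five-membered ring, as the step lays out: `[Rh+2:5]<-1<-2<-3<-4(<-[n:6]5c(c6cc(Cl)ccc6nc5-c5[cH:3]cc(cc5)C)SCCO)([O:1]C(=[O:4])C)<-[cH-]5[cH]4[cH]1[cH]2[cH]35>>[Rh+2:5]<-1<-2<-3<-4<-5([c:3]6c(-c7[n:6]1c(SCCO)c1c(ccc(Cl)c1)n7)ccc(C)c6)(<-[O:1]=C([OH:4])C)<-[cH]1[cH]2[cH]3[cH]4[cH-]51`. At the start Rh5 bears cyclopentadienyl and acetate. The step is a metalation of an aromatic carbon by rhodium, with the proton passed to a bound carboxylate. N6 belongs to a quinazoline ring that carries an aryl ring with a methyl group, aryl carbon C3 holds H3, and O4 is the free carbonyl oxygen of the acetate. A neural network potential named OrbMol v2 gave energies and structures. By the drawing, Rh5-C3 and H3-O4 form, and C3-H3 breaks. The end structure holds a five-membered ring through Rh5, N6 and C3, and acetic acid sits on the metal through O1. At the start C3 is within reach of Rh5, a contact that is not drawn. The system bears one positive charge in all, and the counterion was left out. Opening the carboxylate chelate comes before this step and is not in the barrier.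

The forecast was made with the drawing, the kind of step and a note on the starting form in hand, and with no number. The forecaster read C3 as already leaning toward Rh5, with a one-arm acetate and O4 lying near H3, and judged that the costly opening of the chelate and the turning of the aryl ring were already paid. It took the overall positive charge and the unsubstituted cyclopentadienyl ring, a weaker donor than a methylated one, as making the metal strongly electrophilic and able to polarise the C3-H3 bond. It saw O4 taking the proton in a six-membered-type arrangement as Rh5 bonded to C3, with little strain from the growing five-membered metallacycle, and it set aside the methyl group, the chloride and the thioether arm as remote or minor. From this it looked for a modest barrier. The strong rhodium-aryl bond and neutral acetic acid held through its carbonyl oxygen suggested a step roughly thermoneutral to slightly downhill. At the saddle it pictured the rhodium-carbon bond as almost formed and the carbon-hydrogen bond as clearly stretched.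

OrbMol v2 approximates ωB97M-V/def2-TZVPD; a small network trained at this level on similar steps corrected the electronic energies. Electronic energies hold no zero-point energy, and a hydrogen moves in this step. Barriers start from the starting minimum, as gas-phase electronic energy. The step climbs to a saddle point 4.2 kcal/mol above the start. One starting conformer stands behind the barrier. The guess for the barrier, 10.0 kcal/mol, proved 5.8 kcal/mol too high. The step ends 17.8 kcal/mol below its start, which leaves an activation barrier of 22.0 kcal/mol for the way back. The guess for the end minus the start, -3.0 kcal/mol, came out 14.8 kcal/mol too high.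

Rh5-C3 passes from 2.50 Å through 2.21 Å at the transition state to 2.01 Å. For Rh5-C3 in the transition state the guess came to 2.20 Å, 0.01 Å too short. C3-H3 is 1.08 Å before the step and 1.25 Å in the transition state. For C3-H3 at the saddle the guess stood at 1.35 Å, 0.10 Å too long. H3-O4 moves from 1.43 Å in the transition structure to 0.98 Å after the step. The angle C3-H3-O4 measures 165° at the transition state. Rh5-O1 reads 2.07 Å at the transition state, against 2.03 Å before the step and 2.14 Å after the step. Rh5-N6 is 2.09 Å before the step, 2.12 Å at the saddle and 2.12 Å after the step. The angle N6-Rh5-C3 is 79° in the transition state and 80° after the step. At the saddle point the angle O1-Rh5-C3 comes to 100°. Only this step of the cycle was computed.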